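In the reaction `Br[C:8]([CH:7]=[CH2:5])=[CH2:1].CC(C)(C)OC[CH:4]=[O:9]>>CC(C)(C)OC[C@@H:4]1[CH2:5][CH:7]=[C:8](Br)[CH2:1][O:9]1`, C5-C4 and C1-O9 are the two bonds that have to be made. No pair of atoms bonded on the left comes apart on the right; what gives way is multiple bonding. C4-O9 drops to a single bond, C5-C7 drops to a single bond and C8-C1 drops to a single bond, and C7-C8 rises to a double bond. As drawn, from left to right, this step is a hetero-Diels-Alder reaction of a diene with a heterodienophile. The new bond C5-C4 joins the methylene end C5 to the carbonyl carbon C4, and the new bond C1-O9 joins the methylene end C1 to the carbonyl oxygen O9. The product `CC(C)(C)OC[C@@H:4]1[CH2:5][CH:7]=[C:8](Br)[CH2:1][O:9]1` has a six-membered ring of C4, C5, C7, C8, C1 and O9, with the bromine on C8 and the tert-butoxymethyl group on C4.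

The saddle point and the minima on both sides were optimised at B3LYP-D3(BJ)/def2-SVP, and at the saddle point the reacting atoms form a ring of six atoms, with exo shape. B3LYP-D3(BJ)/def2-TZVP and PBE0-D3(BJ)/def2-SVP enter as single points on these structures. Two questions stay open. What does a change of basis set, with the functional kept, do to the barrier? What does a change of functional, with the basis set kept, do to it?

The level is B3LYP-D3(BJ)/def2-SVP in the gas phase, the energies are given in electronic energy and a barrier is counted from the separated molecules, unless something else is named. Take the basis set first. From B3LYP-D3(BJ)/def2-SVP to B3LYP-D3(BJ)/def2-TZVP//B3LYP-D3(BJ)/def2-SVP the barrier, counted from the separated molecules, rises by 4.9 kcal/mol; both barriers are in electronic energy in the gas phase. The functional comes next. From B3LYP-D3(BJ)/def2-SVP to PBE0-D3(BJ)/def2-SVP//B3LYP-D3(BJ)/def2-SVP the barrier, counted from the separated molecules, falls by 1.7 kcal/mol; both barriers are in electronic energy in the gas phase. With the shifts told, the barriers themselves remain, in the same order of levels. Keeping the structures of the saddle point and of the minima on both sides as B3LYP-D3(BJ)/def2-SVP gave them, the barrier in electronic energy above the separated molecules in the gas phase is 18.4 kcal/mol at B3LYP-D3(BJ)/def2-SVP, 23.3 kcal/mol at B3LYP-D3(BJ)/def2-TZVP and 16.7 kcal/mol at PBE0-D3(BJ)/def2-SVP.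

Now the reaction energies. The two sides differ by the bonds C5-C4 and C1-O9, which stand on the right alone. The step has a -30.3 kcal/mol reaction energy in electronic energy between the separate, relaxed molecules of the two sides at B3LYP-D3(BJ)/def2-SVP in the gas phase. Alongside it stands a -23.2 kcal/mol reaction energy in electronic energy between the separate, relaxed molecules of the two sides at B3LYP-D3(BJ)/def2-TZVP//B3LYP-D3(BJ)/def2-SVP in the gas phase. The third figure is a -39.0 kcal/mol reaction energy in electronic energy between the separate, relaxed molecules of the two sides at PBE0-D3(BJ)/def2-SVP//B3LYP-D3(BJ)/def2-SVP in the gas phase. Outside that comparison, ωB97M-V/def2-TZVP, which benchmarks usually find more accurate, gives this step a barrier of 25.1 kcal/mol and a reaction energy of -30.4 kcal/mol on the same geometries.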